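Notes on a fork, starting with what the drawings show. In `Fc1ccccc1[C:6]#[N+:1][S-:3]`, C6 carries the fluorophenyl ring, with the fluorine on the ring carbon next to the point of attachment. C6 is triple-bonded to N1, which bears the formal plus charge, and N1 is bonded to S3, which bears the formal minus charge. The open ends of this molecule are C6, with its aryl group, and S3, which has no substituent. In `[CH:5]#[C:7]OC`, the two alkyne carbons are distinct: C7 carries the methoxy group through its oxygen, and C5 carries a hydrogen.

Each product holds a ring of five atoms. Two bonds form on each path, one carbon-carbon and one sulfur-carbon. What differs is which alkyne carbon goes to which end. On the substituted carbon at sulfur path, C6-C5 forms and S3-C7 forms: the methoxy-bearing carbon ends up bonded to sulfur, the aryl-bearing C6 is bonded to the carbon with the hydrogen, and the product is `COc1cc(-c2ccccc2F)ns1`. Labelled, that is `Fc1ccccc1[C:6]#[N+:1][S-:3].CO[C:7]#[CH:5]>>CO[c:7]1[s:3][n:1][c:6](-c2ccccc2F)[cH:5]1`. On the substituted carbon at carbon path, C6-C7 forms and S3-C5 forms: the carbons bearing the methoxy group and the aryl ring end up bonded to each other, C5 is bonded to sulfur, and the product is `COc1csnc1-c1ccccc1F`. Labelled, that is `Fc1ccccc1[C:6]#[N+:1][S-:3].CO[C:7]#[CH:5]>>CO[c:7]1[c:6](-c2ccccc2F)[n:1][s:3][cH:5]1`.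

Which way should these structures lean? The forecaster reasoned that S3 would be the nucleophilic end of the dipole and C6 the electrophilic end. It reasoned that the oxygen lone pair would push electron density onto C5 and leave C7 as the electrophilic site. The forecaster expected that S3 would pair with C7 and C5 with C6, and that the other path would set nucleophile against nucleophile. That mismatch should raise the barrier, in the forecaster's view. It argued that on the other path C7 with its methoxy group would have to approach C6 with its aryl ring. The forecaster judged that the methoxy group next to sulfur would meet only a lone pair. The forecaster expected that the substituted carbon at sulfur path would have the lower barrier.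

Convention for everything below: unless something else is named, an energy here is an electronic energy at ωB97M-V/def2-TZVP on geometries from B3LYP-D3(BJ)/def2-SVP in the gas phase, and a barrier is counted from the separated molecules. The blind forecast that the substituted carbon at sulfur path would have the lower barrier does not hold: the barrier in electronic energy above the separated molecules at ωB97M-V/def2-TZVP//B3LYP-D3(BJ)/def2-SVP in the gas phase on the substituted carbon at sulfur path, 10.9 kcal/mol, and that on the substituted carbon at carbon path, 11.6 kcal/mol, are about the same.

Now the two saddle points, one at a time. Bond orders are Wiberg bond orders in the IAO basis, at B3LYP-D3(BJ)/def2-SVP. The path that joins S3 to C7 has lengths of 2.34 Å for C6-C5 and 2.70 Å for S3-C7 at the transition state of the substituted carbon at sulfur path. C6-C5 stands at 17% of its change in bond order, and S3-C7 stands at 18% of its change in bond order. At the transition state of the substituted carbon at sulfur path, S3-C7 and C6-C5 are about equally far along.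

Same questions for the path that joins S3 to C5, which has lengths of 2.27 Å for C6-C7 and 2.77 Å for S3-C5 at the transition state of the substituted carbon at carbon path. C6-C7 stands at 19% of its change in bond order, and S3-C5 stands at 19% of its change in bond order. At the transition state of the substituted carbon at carbon path, S3-C5 and C6-C7 are about equally far along.

Placing both saddle points along their paths: the transition state is early in both paths.

Now the gap between the two barriers, both counted from the same pair of molecules. The barrier in electronic energy above the separated molecules at ωB97M-V/def2-TZVP//B3LYP-D3(BJ)/def2-SVP in the gas phase of the substituted carbon at carbon path and that of the substituted carbon at sulfur path lie 0.7 kcal/mol apart, which counts as about the same. The substituted carbon at sulfur path and the substituted carbon at carbon path lie too close to name a winner.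

The two products are isomers, with the methoxy group and the aryl ring on different ring atoms. For the two ends of the reaction, the reaction energy in electronic energy between the separate, relaxed molecules of the two sides at ωB97M-V/def2-TZVP//B3LYP-D3(BJ)/def2-SVP in the gas phase on the substituted carbon at carbon path, -92.7 kcal/mol, is higher than that on the substituted carbon at sulfur path, -93.8 kcal/mol.

One last pair of barriers to keep beside those: the barrier in electronic energy above the separated molecules at B3LYP-D3(BJ)/def2-SVP in the gas phase on the substituted carbon at sulfur path, 8.1 kcal/mol, and that on the substituted carbon at carbon path, 7.9 kcal/mol, are about the same.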